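`C[C@H:8]1[C:4](=[O:2])[CH2:1][CH:6]=[C:5]1c1cc(F)cc(F)c1`

A: The reactant has a ring of five atoms with a ketone in it. C4 is the ketone carbon and carries O2; it is flanked by C1, a methylene, and by C8, which carries a methyl group and a hydrogen. C5 carries the difluorophenyl group and is joined to C8 and, by the double bond, to C6.

B: And the step as drawn?

A: It reads `C[C@H:8]1[C:4](=[O:2])[CH2:1][CH:6]=[C:5]1c1cc(F)cc(F)c1>>C/[CH:8]=[C:5](/c1cc(F)cc(F)c1)[CH:6]=[CH2:1].[C-:4]#[O+:2]`.

B: C8-C4 breaks and C1-C4 breaks, and C4 leaves with O2. C8-C5 rises to a double bond, C6-C1 rises to a double bond, C4-O2 rises to a triple bond, and C5-C6 drops to a single bond.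

A: The step drawn here, read from left to right, is a cheletropic loss of carbon monoxide from a cyclic ketone to a diene.

B: How high is the saddle point? Which kind of energy does that height belong to, and from where is it counted?

A: Unless something else is named, an energy here is an electronic energy at ωB97M-V/def2-TZVP on geometries from B3LYP-D3(BJ)/def2-SVP in the gas phase, and a barrier is counted from the reactant at its lowest located minimum. On that footing the step carries a barrier of 59.6 kcal/mol in electronic energy above the reactant at its lowest located minimum at ωB97M-V/def2-TZVP//B3LYP-D3(BJ)/def2-SVP in the gas phase.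

B: Zero-point energy next?

A: Zero-point energy is the vibrational energy that a molecule retains even in its lowest vibrational state. The calculation places the step at a barrier of 56.8 kcal/mol in electronic energy with zero-point energy above the reactant at its lowest located minimum at ωB97M-V/def2-TZVP//B3LYP-D3(BJ)/def2-SVP in the gas phase. Going from electronic energy to electronic energy with zero-point energy at B3LYP-D3(BJ)/def2-SVP in the gas phase lowers the barrier, counted from the reactant at its lowest located minimum, by 2.8 kcal/mol.

B: And enthalpy?

A: Here the step shows a barrier of 57.4 kcal/mol in enthalpy above the reactant at its lowest located minimum at ωB97M-V/def2-TZVP//B3LYP-D3(BJ)/def2-SVP in the gas phase.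

B: Free energy?

A: The harmonic treatment gives a barrier of 55.8 kcal/mol in free energy (harmonic, 1 atm) above the reactant at its lowest located minimum at ωB97M-V/def2-TZVP//B3LYP-D3(BJ)/def2-SVP in the gas phase. The other standard state gives a barrier of 55.8 kcal/mol in free energy (harmonic, 1 M) above the reactant at its lowest located minimum at ωB97M-V/def2-TZVP//B3LYP-D3(BJ)/def2-SVP in the gas phase.

B: What of the low modes?

A: Treated after Grimme, they give a barrier of 56.1 kcal/mol in free energy (low modes after Grimme, 1 atm) above the reactant at its lowest located minimum at ωB97M-V/def2-TZVP//B3LYP-D3(BJ)/def2-SVP in the gas phase. In the other standard state the step stands at a barrier of 56.1 kcal/mol in free energy (low modes after Grimme, 1 M) above the reactant at its lowest located minimum at ωB97M-V/def2-TZVP//B3LYP-D3(BJ)/def2-SVP in the gas phase.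

B: This reactant is a single molecule. From where else can the count start?

A: The path itself begins in a minimum. Counted from it, the step shows a barrier of 59.6 kcal/mol in electronic energy above the minimum at the reactant end of the path at ωB97M-V/def2-TZVP//B3LYP-D3(BJ)/def2-SVP in the gas phase.

B: Where does the step lead?

A: The step ends with a reaction energy of 26.5 kcal/mol in electronic energy between the minima at the two ends of the path at ωB97M-V/def2-TZVP//B3LYP-D3(BJ)/def2-SVP in the gas phase. The same step shows a reaction energy of 30.9 kcal/mol in electronic energy between the minima at the two ends of the path at B3LYP-D3(BJ)/def2-SVP in the gas phase.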